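`C1CC12[CH:1]=[CH:6][CH:7]=[CH:2]2.C/[CH:5]=[CH:8]/[N+](=O)[O-]>>C[C@@H:5]1[C@@H:1]2C3(CC3)[C@@H:2]([CH:7]=[CH:6]2)[C@H:8]1[N+](=O)[O-]`

`C1CC12[CH:1]=[CH:6][CH:7]=[CH:2]2.C/[CH:5]=[CH:8]/C#N>>C[C@H:5]1[C@H:1]2C3(CC3)[C@H:2]([CH:7]=[CH:6]2)[C@@H:8]1C#N`

Read from left to right, both reactions drawn here are of one class: each is a Diels-Alder reaction.

Same in both the nitro member and the cyano member: the diene, a five-membered carbon ring with two double bonds, C1-C6 and C7-C2, whose fifth ring carbon is also part of a three-membered ring, a spiro centre joining the two rings. Same too: the other partner is an alkene with the double bond C5-C8, drawn trans, with a methyl group on C5. Bond changes, for both: C1-C5 and C2-C8 form, two new bonds. No bond breaks outright as drawn. C1-C6, C7-C2 and C5-C8 each drop to a single bond, and C6-C7 rises to a double bond. The one change is the group on C8: a nitro group in the nitro member, a cyano group in the cyano member. It sits directly on a reacting atom, one that gains a bond through C2-C8. Products: in each, a six-membered ring of C1, C6, C7, C2, C8 and C5 closes, and the spiro carbon bridges C1 and C2, giving a bridged bicycle. The three-membered ring stays intact on that bridge, the one carbon-carbon double bond left is C6-C7, the methyl group stands on C5, and the nitro or cyano group stands on C8.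

Every barrier below is computed at B3LYP-D3(BJ)/def2-SVP in the gas phase; no lower barrier is named where the two lie within 1.0 kcal/mol; the two barriers have one kind of zero: the separated molecules; both kinds of energy rest on the geometries computed at B3LYP-D3(BJ)/def2-SVP, and the harmonic frequencies are computed there too; the free energies are for 298.15 K, each molecule taken as an ideal gas at 1 atm; from two separated molecules a barrier in free energy also counts the free motion that is lost when the two move as one at the saddle point, which the electronic energy leaves out.

The barriers in electronic energy are 9.9 kcal/mol for the nitro member and 14.6 kcal/mol for the cyano member, a gap of 4.7 kcal/mol with the nitro member as the lower.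

In free energy, the nitro member has a barrier of 25.1 kcal/mol and the cyano member one of 29.3 kcal/mol: the two lie 4.2 kcal/mol apart, and the nitro member has the lower barrier.

With the change of the kind of energy the nitro member's barrier moves by +15.2 kcal/mol and the cyano member's by +14.7 kcal/mol; the gap between the two, counted as the cyano member's barrier less the nitro member's, changes from +4.7 kcal/mol to +4.2 kcal/mol, by 0.5 kcal/mol.

Across 3,505 counted pairs of 3,749 reactions in this class, a barrier's move has a median size of 15.0 kcal/mol, a gap's move one of 0.3 kcal/mol, and eight of ten gaps move by no more than 0.7 kcal/mol; of the 2,051 pairs whose gap is called in electronic energy, the order is kept in free energy by 1,832, turned round by 1 and too close to call for 218; this pair is one of those counted.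

Turning to a further pair of the class, the gap in electronic energy stands for the gap in free energy, give or take 0.7 kcal/mol in eight cases of ten; against a gap's 0.3 kcal/mol, a barrier's own median move is 15.0 kcal/mol: twice as much or more; these numbers are on the change of the kind of energy alone, not on how true the harmonic treatment is.

For this pair the gap's move is 0.5 kcal/mol: within the 0.7 kcal/mol of eight in ten; the pair's order holds: the nitro member has the lower barrier in electronic energy and in free energy.

How often such an estimate holds was counted on some computed cases of the class; for further cases it may hold less often.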